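`CC[C:5](CC)([CH2:9]C=O)[Se@@:7](C)=[O:1]`

The bonds to make and break, H9-O1, H9-C9 and C5-Se7, can be read by their heavy-atom labels off the reaction as drawn: `CC[C:5](CC)([CH2:9]C=O)[Se@@:7](C)=[O:1]>>CC[C:5](CC)=[CH:9]C=O.C[Se:7][OH:1]`. The step drawn here, read from left to right, is a selenoxide syn elimination. The left side holds one molecule, `CC[C:5](CC)([CH2:9]C=O)[Se@@:7](C)=[O:1]`. Its selenium, Se7, is a stereocentre as drawn, with a methyl group on it and O1 drawn double to it. C5 carries two ethyl groups and no hydrogen. C9 is a methylene carbon that holds H9 and an aldehyde group. The right side holds two molecules. One is the unsaturated aldehyde `CC[C:5](=[CH:9]C=O)CC`, and the other is the small selenium compound `C[Se:7][OH:1]`, with its methyl group on Se7 and a single link from Se7 to O1. The H9-C9 bond breaks and the H9-O1 bond forms, so the hydrogen named H9 ends up on oxygen in the selenium product. The C5-Se7 bond breaks, and that parts the selenium unit from the carbon chain. C9-C5 rises to a double bond, and this bond stands directly next to the carbonyl group of the aldehyde. The two ethyl groups on C5 are alike, so the new double bond has no geometric isomers. The selenium product has no stereocentre.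
The class is one in which one molecule becomes two; for both reaction energies the reactant side's energy is taken off the product side's: a difference between the separate, relaxed molecules of the two sides; the level is B3LYP-D3(BJ)/def2-SVP in the gas phase, for geometries and harmonic frequencies too. This step's reaction energy: -3.6 kcal/mol in electronic energy, -5.2 kcal/mol with zero-point energy; the correction is -1.6 kcal/mol. Every vibration keeps some energy even at absolute zero, its zero-point energy, and the correction is the change of that energy; one molecule ends as two, so some vibrations have turned into free motion, and the product side holds less zero-point energy. Whatever the class, over 8,900 computed steps in which one molecule becomes two, the largest with 27 non-hydrogen atoms, the corrections centre on a median of -3.7 kcal/mol, with four in five between -5.0 kcal/mol and -2.4 kcal/mol; without a class to go by, the rule by the count of molecules gives the estimate: the electronic reaction energy less 3.7 kcal/mol, with a margin of 1.3 kcal/mol. The 158 steps counted for this class have their median correction at -2.3 kcal/mol, and four in five of the corrections lie between -2.7 kcal/mol and -1.9 kcal/mol; this step lies over that range. On a further step of the class the estimate of the reaction energy with zero-point energy is its electronic reaction energy less 2.3 kcal/mol, with a margin of 0.4 kcal/mol, and at least four in five of the counted corrections lie that near the median; a margin here is on the correction alone, not on the reaction energy's own accuracy. For this step the count of molecules alone leads to -7.3 kcal/mol, the calculation to -5.2 kcal/mol: a gap of 2.1 kcal/mol, outside the count's margin of 1.3 kcal/mol. The class's rule, worked likewise: -3.6 kcal/mol less 2.3 kcal/mol gives -5.9 kcal/mol, and that lies 0.7 kcal/mol from the computed -5.2 kcal/mol, outside the class's margin of 0.4 kcal/mol; here the class's rule comes nearer.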